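Look at the groups in this reaction: `FC(F)(F)/[C:4](=[CH:3]/[CH:10]=[CH:2]\[CH:5]=[CH2:9])[CH2:1]C(F)(F)F>>FC(F)(F)[C:4](/[CH:3]=[CH:10]\[CH:2]=[CH:5]/[CH3:9])=[CH:1]/C(F)(F)F`. C1 is a saturated carbon with a trifluoromethyl group and H1 on it. Its neighbour C4 carries a second trifluoromethyl group. C9, at the other end of the chain, is a terminal methylene, doubly bonded to C5.

As drawn, from left to right, this step is a [1,7]-sigmatropic hydrogen shift.

What changes? The H1-C1 bond breaks and the H1-C9 bond forms. C1-C4, C3-C10 and C2-C5 each rise to a double bond, while C4-C3, C10-C2 and C5-C9 each drop to a single bond.

What would you expect from the structures alone? The forecaster reasoned that the hydrogen must travel far around a large cyclic array. It expected the trifluoromethyl group on C1 to ease the stretching of the breaking bond slightly. It also expected the trifluoromethyl groups on C1 and C4 to burden the coiled transition structure. For the energy of the step, the forecaster reasoned that the product gains a more substituted double bond and keeps its conjugation. It expected the two trifluoromethyl groups on the new double bond to work against that gain, and it concluded that the step should release some energy.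

So how high is the climb? Here is the convention you need: the level is ωB97M-V/def2-TZVP//B3LYP-D3(BJ)/def2-SVP in the gas phase and the energies are given in electronic energy, unless something else is named; a barrier is counted from the reactant at its lowest located minimum. The calculation gives a 35.0 kcal/mol barrier in electronic energy above the reactant at its lowest located minimum at ωB97M-V/def2-TZVP//B3LYP-D3(BJ)/def2-SVP in the gas phase. As to the height of that climb, the blind forecast of 27.0 kcal/mol for the barrier in electronic energy above the reactant at its lowest located minimum at ωB97M-V/def2-TZVP//B3LYP-D3(BJ)/def2-SVP in the gas phase came out 8.0 kcal/mol too low.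

Now hold the saddle point still and change the kind of energy. The ladder starts with a 32.0 kcal/mol barrier in electronic energy with zero-point energy above the reactant at its lowest located minimum at ωB97M-V/def2-TZVP//B3LYP-D3(BJ)/def2-SVP in the gas phase. Its next rung is a 31.3 kcal/mol barrier in enthalpy above the reactant at its lowest located minimum at ωB97M-V/def2-TZVP//B3LYP-D3(BJ)/def2-SVP in the gas phase. What about free energy? The calculation has a 33.4 kcal/mol barrier in free energy (harmonic, 1 atm) above the reactant at its lowest located minimum at ωB97M-V/def2-TZVP//B3LYP-D3(BJ)/def2-SVP in the gas phase. A standard state is the reference pressure or concentration at which a free energy is quoted, and for a dissolved species it is a fixed concentration. The other standard state gives a 33.4 kcal/mol barrier in free energy (harmonic, 1 M) above the reactant at its lowest located minimum at ωB97M-V/def2-TZVP//B3LYP-D3(BJ)/def2-SVP in the gas phase. Treating the low modes after Grimme leaves a 33.1 kcal/mol barrier in free energy (low modes after Grimme, 1 atm) above the reactant at its lowest located minimum at ωB97M-V/def2-TZVP//B3LYP-D3(BJ)/def2-SVP in the gas phase. With the low modes so treated, the other standard state leaves a 33.1 kcal/mol barrier in free energy (low modes after Grimme, 1 M) above the reactant at its lowest located minimum at ωB97M-V/def2-TZVP//B3LYP-D3(BJ)/def2-SVP in the gas phase.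

And if you keep the geometries and change the level? Keeping the structures of the saddle point and of the minima on both sides as B3LYP-D3(BJ)/def2-SVP gave them, the barrier in electronic energy above the reactant at its lowest located minimum in the gas phase is 27.6 kcal/mol at B3LYP-D3(BJ)/def2-SVP, 26.0 kcal/mol at PBE0-D3(BJ)/def2-SVP, 28.7 kcal/mol at PBE0-D3(BJ)/def2-TZVP and 35.0 kcal/mol at ωB97M-V/def2-TZVP. Set against the level of the geometry, going from B3LYP-D3(BJ)/def2-SVP to PBE0-D3(BJ)/def2-SVP//B3LYP-D3(BJ)/def2-SVP, in electronic energy in the gas phase, lowers the barrier, counted from the reactant at its lowest located minimum, by 1.6 kcal/mol. In the same comparison, going from B3LYP-D3(BJ)/def2-SVP to PBE0-D3(BJ)/def2-TZVP//B3LYP-D3(BJ)/def2-SVP, in electronic energy in the gas phase, raises the barrier, counted from the reactant at its lowest located minimum, by 1.1 kcal/mol.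

Where does the step lead? The path closes with a 3.2 kcal/mol reaction energy in electronic energy between the minima at the two ends of the path at ωB97M-V/def2-TZVP//B3LYP-D3(BJ)/def2-SVP in the gas phase. The geometry's level has a 1.7 kcal/mol reaction energy in electronic energy between the minima at the two ends of the path at B3LYP-D3(BJ)/def2-SVP in the gas phase. The calculation also holds a 7.2 kcal/mol reaction energy in electronic energy between the separate, relaxed molecules of the two sides at ωB97M-V/def2-TZVP//B3LYP-D3(BJ)/def2-SVP in the gas phase. On the energy of the step, the blind forecast of -5.0 kcal/mol for the reaction energy in electronic energy between the separate, relaxed molecules of the two sides at ωB97M-V/def2-TZVP//B3LYP-D3(BJ)/def2-SVP in the gas phase came out 12.2 kcal/mol too low.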